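`C[C:3](/[CH:7]=[C:6](/c1c(F)c(F)c(F)c(F)c1F)[CH:9]=[CH2:5])=[C:2]=O`

Two substituents can be read off the open-chain reactant as drawn. A methyl group sits on C3, the carbon next to the ketene carbon C2, and a pentafluorophenyl group, with fluorine on all five free ring positions, sits on C6, in the interior of the chain. C5, at the other end of the chain, is a methylene carrying two hydrogens and no substituent, and C7 and C9 each carry one hydrogen and no other group. The reaction as drawn is `C[C:3](/[CH:7]=[C:6](/c1c(F)c(F)c(F)c(F)c1F)[CH:9]=[CH2:5])=[C:2]=O>>C[C:3]1=[CH:7][C:6](c2c(F)c(F)c(F)c(F)c2F)=[CH:9][CH2:5][C:2]1=O`. The step drawn here, read from left to right, is a six-electron ring closure of a dienylketene to a cyclohexa-2,4-dienone.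

Counting along the reactant, the six carbons C2, C3, C7, C6, C9 and C5 make up an open chain with three carbon-carbon double bonds: C2-C3, C7-C6 and C9-C5. C2 carries in addition a double bond to oxygen. Of the two ends that join, C2 carries that oxygen and is bonded to the methyl-bearing C3, while C5 carries hydrogen alone. The pentafluorophenyl group stands one carbon removed from C5, with C9 between them.

In the product these same six carbons make up a six-membered ring, closed by one new bond. C2-C5 forms, joining the ketene carbon to the methylene end of the chain. The other changes are changes of order along the chain. C2-C3 drops to a single bond. C3-C7 rises to a double bond. C7-C6 drops to a single bond. C6-C9 rises to a double bond. C9-C5 drops to a single bond.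

The ring of the product thus holds its two carbon-carbon double bonds at C3-C7 and C6-C9. C2 is now a ring ketone carbon, keeping its oxygen and bonded to both C3 and C5. The methyl group stays on C3, and the pentafluorophenyl group stays on C6. C5 keeps its two hydrogens, now as a ring methylene between C2 and C9. No hydrogen moves in the step, and no atom enters or leaves, so reactant and product are isomers.

The drawn structures fix these changes of bond at the two ends of the step. How far the forming bond has come between those ends is a matter for the calculated path, followed from the saddle point down to reactant and product.

How far a bond has come means the share that it has made of its change in Wiberg bond order between the path's two ends; energies are electronic, at B3LYP-D3(BJ)/def2-SVP, in the gas phase, counted from the minimum at the reactant end of the path. The barrier comes to 5.4 kcal/mol, the reaction energy to -33.8 kcal/mol. The saddle point in numbers: C2-C5 2.24 Å (bond order 0.26). There the forming bond has come 25% of its way; in its class, 94 steps computed alike, the median is 28% and eight of ten lie between 25% and 29%: this step lies at the lower edge of that span, within a point of its end. Halved at the median of their reaction energies, -28.2 kcal/mol, these steps show a median of 27% at the saddle points of the more downhill half and of 28% in the other half: within a point of each other: in this class the two halves do not part; this step is of the more downhill half. Three classes, computed alike and ordered by their median reaction energies, each with that median and, behind it, the median of how far the bonds have come at its saddle points: a 1,3-dipolar cycloaddition of a nitrile sulfide to an alkene, 410 steps: -33.6 kcal/mol, 27%; this step's class, 94 steps: -28.2 kcal/mol, 28%; a cheletropic loss of carbon monoxide from a cyclic ketone to a diene, 333 steps: +28.4 kcal/mol, 58%. A next step of this step's class has 3 points to allow for around the class's median: eight of ten or more of its steps keep within that. At the more reliable ωB97M-V/def2-TZVP the median reaction energy for the 1,3-dipolar cycloaddition of a nitrile sulfide to an alkene would be about -44 kcal/mol in place of -33.6 kcal/mol.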